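Bonds to account for in `CCC(=O)/[C:2]([CH3:4])=[CH:7]/[C:9](C)=[O:1]>>CCC(=O)[C:2](=[CH2:4])/[CH:7]=[C:9](/C)[OH:1]`: H4-C4 breaks and H4-O1 forms. H4 starts on the methyl carbon C4; C4 is bonded to C2, C2 to C7, C7 to C9 and C9 to O1, so the hydrogen has to get from one end of a five-atom chain to the other. The bonds in between change as drawn: C4-C2 rises to a double bond, C2-C7 drops to a single bond, C7-C9 rises to a double bond, and C9-O1 drops to a single bond. The second carbonyl group, the one on C2, keeps its bonds in the drawing.

The step drawn here, read from left to right, is a [1,5] sigmatropic shift of hydrogen from a methyl group, cis to the carbonyl group, to the oxygen of an enone or enal, giving a dienol.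

The saddle point and the minima on both sides were optimised at B3LYP-D3(BJ)/def2-SVP in the gas phase. Every other level in these notes is a single point on those same structures. Open questions for later me: how high is the barrier at the geometry's own level, and what reaction energy comes with it? What does each other level give for the two, and how far does its barrier sit from the geometry's own value?

Convention for everything below: unless something else is named, an energy here is an electronic energy at B3LYP-D3(BJ)/def2-SVP in the gas phase and a barrier is counted from the reactant at its lowest located minimum. The step has a barrier that comes to 28.0 kcal/mol above the reactant at its lowest located minimum, in electronic energy at B3LYP-D3(BJ)/def2-SVP in the gas phase. It comes with a 3.4 kcal/mol reaction energy between the reactant and the product, each at its lowest located minimum, in electronic energy at B3LYP-D3(BJ)/def2-SVP in the gas phase.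

Now the single points, beginning with PBE0-D3(BJ)/def2-SVP, which keeps the basis set of the geometry's level. Here the step has a barrier that comes to 26.3 kcal/mol above the reactant at its lowest located minimum, in electronic energy at PBE0-D3(BJ)/def2-SVP//B3LYP-D3(BJ)/def2-SVP in the gas phase. Alongside it stands a 2.9 kcal/mol reaction energy between the reactant and the product, each at its lowest located minimum, in electronic energy at PBE0-D3(BJ)/def2-SVP//B3LYP-D3(BJ)/def2-SVP in the gas phase. As a shift, from B3LYP-D3(BJ)/def2-SVP to PBE0-D3(BJ)/def2-SVP//B3LYP-D3(BJ)/def2-SVP the barrier, counted from the reactant at its lowest located minimum, falls by 1.7 kcal/mol; both barriers are in electronic energy in the gas phase.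

Next the basis set alone changes, giving PBE0-D3(BJ)/def2-TZVP. The calculation now has a barrier that comes to 26.5 kcal/mol above the reactant at its lowest located minimum, in electronic energy at PBE0-D3(BJ)/def2-TZVP//B3LYP-D3(BJ)/def2-SVP in the gas phase. Beside it goes a 2.8 kcal/mol reaction energy between the reactant and the product, each at its lowest located minimum, in electronic energy at PBE0-D3(BJ)/def2-TZVP//B3LYP-D3(BJ)/def2-SVP in the gas phase. Written as a shift, from B3LYP-D3(BJ)/def2-SVP to PBE0-D3(BJ)/def2-TZVP//B3LYP-D3(BJ)/def2-SVP the barrier, counted from the reactant at its lowest located minimum, falls by 1.5 kcal/mol; both barriers are in electronic energy in the gas phase.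

Two levels remain, and M06-2X/6-31G(d) comes next. On the same structures the step has a barrier that comes to 32.9 kcal/mol above the reactant at its lowest located minimum, in electronic energy at M06-2X/6-31G(d)//B3LYP-D3(BJ)/def2-SVP in the gas phase. With it comes an 8.1 kcal/mol reaction energy between the reactant and the product, each at its lowest located minimum, in electronic energy at M06-2X/6-31G(d)//B3LYP-D3(BJ)/def2-SVP in the gas phase. For my shift column, from B3LYP-D3(BJ)/def2-SVP to M06-2X/6-31G(d)//B3LYP-D3(BJ)/def2-SVP the barrier, counted from the reactant at its lowest located minimum, rises by 4.9 kcal/mol; both barriers are in electronic energy in the gas phase.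

Then ωB97X-D/6-311+G(d,p) closes the series. The step here has a barrier that comes to 31.2 kcal/mol above the reactant at its lowest located minimum, in electronic energy at ωB97X-D/6-311+G(d,p)//B3LYP-D3(BJ)/def2-SVP in the gas phase. Its partner number is a 6.1 kcal/mol reaction energy between the reactant and the product, each at its lowest located minimum, in electronic energy at ωB97X-D/6-311+G(d,p)//B3LYP-D3(BJ)/def2-SVP in the gas phase. And the entry for the shift: from B3LYP-D3(BJ)/def2-SVP to ωB97X-D/6-311+G(d,p)//B3LYP-D3(BJ)/def2-SVP the barrier, counted from the reactant at its lowest located minimum, rises by 3.2 kcal/mol; both barriers are in electronic energy in the gas phase.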